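Which number is "the barrier" of this step, when one saddle point carries so many?

Begin with the ring of six atoms in which the bonds change, in the step `Br[c:6]1[cH:3][cH:1]o[cH:8]1.c1ccc(/[CH:7]=[N:5]/c2ncco2)cc1>>Br[C:6]1=[CH:3][C@H:1]2O[C@@H:8]1[N:5](c1ncco1)[C@H:7]2c1ccccc1`. The ring runs C1, C3, C6, C8, N5 and C7, with four of its atoms from the furan and two from the imine. C1-C7 forms, C8-N5 forms, C7-N5 drops to a single bond, C3-C6 rises to a double bond, C1-C3 drops to a single bond and C6-C8 drops to a single bond. The furan oxygen ends as a bridge between C1 and C8, and the bromine stays on C6. The step drawn here, read from left to right, is a hetero-Diels-Alder reaction of a diene with a heterodienophile. The transition state is endo, with the phenyl group as the reference.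

What is open? How high does this saddle point stand above the two separate molecules? How far does that height move with the kind of energy, with the level of theory and with the medium?

To fix a starting point: unless something else is named, an energy here is an electronic energy at ωB97M-V/def2-TZVP on geometries from B3LYP-D3(BJ)/def2-SVP in the gas phase and a barrier is counted from the separated molecules. Counted this way, the step has a barrier of 24.3 kcal/mol above the separated molecules, in electronic energy at ωB97M-V/def2-TZVP//B3LYP-D3(BJ)/def2-SVP in the gas phase.

Now the kind of energy. Zero-point energy is the vibrational energy that a molecule keeps even in its lowest state. With that term, the step has a barrier of 25.2 kcal/mol above the separated molecules, in electronic energy with zero-point energy at ωB97M-V/def2-TZVP//B3LYP-D3(BJ)/def2-SVP in the gas phase. Enthalpy brings a barrier of 24.7 kcal/mol above the separated molecules, in enthalpy at ωB97M-V/def2-TZVP//B3LYP-D3(BJ)/def2-SVP in the gas phase. Free energy gives a barrier of 39.0 kcal/mol above the separated molecules, in free energy (harmonic, 1 atm) at ωB97M-V/def2-TZVP//B3LYP-D3(BJ)/def2-SVP in the gas phase. The treatment of the low modes gives a barrier of 40.0 kcal/mol above the separated molecules, in free energy (low modes after Grimme, 1 atm) at ωB97M-V/def2-TZVP//B3LYP-D3(BJ)/def2-SVP in the gas phase. A change of standard state gives a barrier of 37.1 kcal/mol above the separated molecules, in free energy (harmonic, 1 M) at ωB97M-V/def2-TZVP//B3LYP-D3(BJ)/def2-SVP in the gas phase. The low-mode treatment in that state gives a barrier of 38.1 kcal/mol above the separated molecules, in free energy (low modes after Grimme, 1 M) at ωB97M-V/def2-TZVP//B3LYP-D3(BJ)/def2-SVP in the gas phase.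

Turn next to the level of theory, keeping the structures. One set of structures, the saddle point and the minima on both sides as optimised at B3LYP-D3(BJ)/def2-SVP, gives a barrier in electronic energy above the separated molecules in the gas phase of 23.6 kcal/mol at B3LYP-D3(BJ)/def2-SVP, 23.0 kcal/mol at B3LYP-D3(BJ)/6-31G(d), 23.9 kcal/mol at ωB97X-D/def2-SVP, 27.6 kcal/mol at ωB97X-D/def2-TZVP and 24.3 kcal/mol at ωB97M-V/def2-TZVP. Measured against the level of the geometry itself, going from B3LYP-D3(BJ)/def2-SVP to B3LYP-D3(BJ)/6-31G(d)//B3LYP-D3(BJ)/def2-SVP, in electronic energy in the gas phase, moves the barrier, counted from the separated molecules, by 0.6 kcal/mol: the two values count as about the same. In the same comparison, going from B3LYP-D3(BJ)/def2-SVP to ωB97X-D/def2-SVP//B3LYP-D3(BJ)/def2-SVP, in electronic energy in the gas phase, moves the barrier, counted from the separated molecules, by 0.3 kcal/mol: the two values count as about the same. The third comparison runs like this: going from B3LYP-D3(BJ)/def2-SVP to ωB97X-D/def2-TZVP//B3LYP-D3(BJ)/def2-SVP, in electronic energy in the gas phase, raises the barrier, counted from the separated molecules, by 4.0 kcal/mol.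

Solvent models come last. Going from the gas phase to a conductor-like polarizable continuum model of acetonitrile at B3LYP-D3(BJ)/def2-SVP, in electronic energy, moves the barrier, counted from the separated molecules, by 0.5 kcal/mol: the two values count as about the same. In the same way, going from the gas phase to the SMD (solvation model based on density) continuum model of acetonitrile at B3LYP-D3(BJ)/def2-SVP, in electronic energy, moves the barrier, counted from the separated molecules, by 0.2 kcal/mol: the two values count as about the same. For the other solvent, going from the gas phase to a conductor-like polarizable continuum model of toluene at B3LYP-D3(BJ)/def2-SVP, in electronic energy, moves the barrier, counted from the separated molecules, by 0.3 kcal/mol: the two values count as about the same. In the same way, going from the gas phase to the SMD (solvation model based on density) continuum model of toluene at B3LYP-D3(BJ)/def2-SVP, in electronic energy, moves the barrier, counted from the separated molecules, by 1.0 kcal/mol: the two values count as about the same.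

Where does the step lead? The step has a reaction energy of -0.5 kcal/mol between the minima at the two ends of the path, in electronic energy at ωB97M-V/def2-TZVP//B3LYP-D3(BJ)/def2-SVP in the gas phase. The calculation also gives a reaction energy of 7.3 kcal/mol between the minima at the two ends of the path, in electronic energy at B3LYP-D3(BJ)/def2-SVP in the gas phase.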